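The forecaster had the two drawn structures, the list of bonds that change, the boat shape of the path and the method in front of it, and no computed number at all. The starting material is `C=C(Br)COC(=C)OC` and the product is `C=C(Br)CCC(=O)OC`. With the labels written in, the whole change is `CO[C:7]([O:8][CH2:3][C:4](Br)=[CH2:2])=[CH2:1]>>CO[C:7](=[O:8])[CH2:1][CH2:2][C:4](Br)=[CH2:3]`.

Anyone can follow the drawing. C7 carries a methoxy group, the methylene C1 and the oxygen O8. O8 is tied to the methylene C3, which sits next to C4, and C4 carries the bromine and the methylene C2. In the product C1-C2 is a new bond and O8-C3 is lost. C7-O8 rises to a double bond, and C3-C4 rises to a double bond as well. C1-C7 drops to a single bond, and C4-C2 drops to a single bond. The six atoms C1, C7, O8, C3, C4 and C2 make up the ring of reacting atoms.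

The forecaster reasoned that the methoxy group on C7 would push electron density into the neighbouring double bond. It reasoned that the carbon-oxygen bond should therefore be well stretched at the top of the climb while the new carbon-carbon bond should still be long. The same group was expected to make the climb easier than in a plain allyl vinyl ether. The bromine on C4 was expected to change very little. The forecaster thought that a boat would cost extra energy over a chair, through eclipsing along two edges of the ring and repulsion between the central carbons C4 and C7, and that the barrier should be set higher on that count. Since a carbonyl group and a carbon-carbon bond are gained, the forecaster expected a strongly energy-releasing step whose transition state should not be late. On balance the forecaster judged that the transition state would be central.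

Now to the computed path. The path runs in one stage. The geometry at the top comes next, starting with the bond being made. The optimised saddle point has C1-C2 measuring 2.39 Å at the transition state, and the same pair of atoms ends as C1-C2 measuring 1.54 Å at the product end of the path. On this distance, the blind forecast of 2.35 Å for C1-C2 at the transition state came out 0.04 Å too short, which counts as a hit. The bond being given up starts as O8-C3 measuring 1.41 Å at the reactant end of the path, and the calculation finds O8-C3 measuring 1.78 Å at the transition state. The forecast of 1.95 Å for O8-C3 came out 0.17 Å too long.

Lengths say where the atoms are; bond orders say what is left of the bonding. A word on definitions: by bond order is meant the Wiberg bond order in the IAO basis, by charge the IAO charge, at B3LYP-D3(BJ)/def2-SVP. At the saddle point there are C1-C2 with a bond order of 0.31 at the transition state and O8-C3 with a bond order of 0.53. The four bonds that only shift their order come out as C7-O8 with a bond order of 1.30, C3-C4 with a bond order of 1.30 and C1-C7 with a bond order of 1.45, along with C4-C2 with a bond order of 1.55. Put as progress, C1-C2 has made 31% of its change in bond order, and O8-C3 has made 44% of its change in bond order. For the pair, the two forming and breaking bonds have made 37% of their change in bond order on average. Regarding where the saddle point lies along the way, the blind forecast that the transition state would be central does not hold: the saddle point is early.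

That leaves the energies, and their convention has to be fixed beforehand: the level is ωB97M-V/def2-TZVP//B3LYP-D3(BJ)/def2-SVP in the gas phase and the energies are given in electronic energy, unless something else is named; a barrier is counted from the reactant at its lowest located minimum. For the step as a whole the computation yields a -37.4 kcal/mol reaction energy in electronic energy between the separate, relaxed molecules of the two sides at ωB97M-V/def2-TZVP//B3LYP-D3(BJ)/def2-SVP in the gas phase. The boat path has a barrier in electronic energy above the reactant at its lowest located minimum at ωB97M-V/def2-TZVP//B3LYP-D3(BJ)/def2-SVP in the gas phase that comes to 28.4 kcal/mol. For the height of the climb, the blind forecast of 27.5 kcal/mol for the barrier in electronic energy above the reactant at its lowest located minimum at ωB97M-V/def2-TZVP//B3LYP-D3(BJ)/def2-SVP in the gas phase came out 0.9 kcal/mol too low, which counts as a hit.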